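`O=C(C(F)(F)F)[C:7]#[N+:5][S-:3].c1coc([CH:8]=[O:6])n1`

Which bonds have to be made and which broken, among the labelled atoms C7, N5, S3, C8 and O6? The reaction as drawn is `O=C(C(F)(F)F)[C:7]#[N+:5][S-:3].c1coc([CH:8]=[O:6])n1>>O=C(C(F)(F)F)[C:7]1=[N:5][S:3][O:6][C@@H:8]1c1ncco1`. As drawn, from left to right, this step is a 1,3-dipolar cycloaddition of a nitrile sulfide to a carbonyl group. This way round is one of two ways in which these two partners could add; calculation alone does not settle which way such partners take in an experiment.

On the left stand two molecules. The nitrile sulfide `O=C([C:7]#[N+:5][S-:3])C(F)(F)F` holds its reacting atoms in an open chain of three: C7 is triple-bonded to N5, and N5 is singly bonded to a terminal S3. Formal charges sit on this chain, positive on N5 and negative on S3. C7 carries one substituent, a carbonyl carbon that in turn bears a trifluoromethyl group. The partner `[O:6]=[CH:8]c1ncco1` is an aldehyde on an oxazole ring. Its carbon C8 holds one hydrogen, is double-bonded to O6, and is attached to the ring carbon that lies between the ring oxygen and the ring nitrogen.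

Two bonds form: C7-C8 joins one end of the chain to the aldehyde carbon, and S3-O6 joins the other end to the aldehyde oxygen. No pair of atoms parts company in the drawing. C8-O6 drops to a single bond, and C7-N5, triple on the left, is drawn double on the right.

The product `O=C([C:7]1=[N:5][S:3][O:6][C@@H:8]1c1ncco1)C(F)(F)F` is one molecule with a five-membered ring made up of C7, N5, S3, O6 and C8, and it carries no formal charges. C8 is a stereocentre, bearing hydrogen, O6, C7 and the oxazole ring, and is drawn as one configuration.

The geometries come from B3LYP-D3(BJ)/def2-SVP and stay the same at both levels; a reaction energy is the difference between the separate, relaxed molecules of the two sides; the comparison is of electronic energies in the gas phase. The reaction energy of this step is -12.8 kcal/mol at B3LYP/def2-SVP, -20.3 kcal/mol at B3LYP-D3(BJ)/def2-SVP; the shift is -7.5 kcal/mol. Among the 63 steps counted for this class, the shift has a median of -7.3 kcal/mol, eight of ten from -9.4 kcal/mol to -5.6 kcal/mol; this step, not one of those counted, lies inside that span. Given a further step of the class, the estimate of the reaction energy at B3LYP-D3(BJ)/def2-SVP is the value at B3LYP/def2-SVP less 7.3 kcal/mol, give or take 2.1 kcal/mol (how far the span above reaches from its median); the margin tells how well the one level can stand in for the other in this class, not how accurate either is. On this step: -12.8 kcal/mol less 7.3 kcal/mol gives -20.1 kcal/mol; the calculation at B3LYP-D3(BJ)/def2-SVP has -20.3 kcal/mol; the difference, 0.2 kcal/mol, is inside the margin. For steps much like this one the more reliable ωB97M-V/def2-TZVP puts the reaction energy about 13 kcal/mol lower than B3LYP-D3(BJ)/def2-SVP does, which would make it about -33 kcal/mol for this step.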